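In `C[SiH:9](C)[C:4](c1c(F)c(F)c(F)c(F)c1F)=[O:3]>>C[SiH:9](C)[O:3][C:4]c1c(F)c(F)c(F)c(F)c1F`, the silicon atom Si9 carries two methyl groups and one hydrogen, and its fourth bond runs to the carbonyl carbon C4. Beside Si9 and the doubly bonded oxygen O3, C4 bears a pentafluorophenyl ring, a six-membered carbon ring whose five remaining positions each hold a fluorine. The step drawn here, read from left to right, is a 1,2-shift of silicon from carbon to oxygen in an acylsilane. The molecule on the left is an acylsilane whose acyl part is a pentafluorobenzoyl group and whose silyl part is a dimethylsilyl group. The molecule on the right is an isomer of it, with a chain that runs from silicon through oxygen to carbon. As drawn, its C4 is a carbene carbon: it has two bonds, one to O3 and one to the ring, and it bears no hydrogen. One bond is new on the product side, Si9-O3. One bond is gone, Si9-C4. C4-O3 drops to a single bond. O3 has one neighbour on the left and two on the right, where it bridges Si9 and C4. C4 has three neighbours on the left, namely Si9, O3 and the ring carbon, and two on the right, namely O3 and the ring carbon. Neither molecule carries a formal charge as drawn. The two levels differ in how the energy is computed, not in the structures: the geometries are those of B3LYP-D3(BJ)/def2-SVP; the energies are electronic, in the gas phase; by reaction energy is meant the difference between the reactant and the product, each at its lowest located minimum. At B3LYP-D3(BJ)/def2-SVP this step's reaction energy is 30.0 kcal/mol; at B3LYP-D3(BJ)/def2-TZVP it is 26.2 kcal/mol; that is a shift of -3.8 kcal/mol. In this class, with 105 steps counted, the same change of level shifts the reaction energy by -3.7 kcal/mol in the median, by -4.2 kcal/mol to -3.3 kcal/mol in eight of ten; among those counted, this step lies inside that span. With a further step of this class in hand, take 3.7 kcal/mol off its reaction energy at B3LYP-D3(BJ)/def2-SVP to estimate the one at B3LYP-D3(BJ)/def2-TZVP, usually to within 0.5 kcal/mol, as far as that span reaches from the median; the margin is on the shift between the two levels alone, not on how accurate either level is. For this step the rule yields 30.0 kcal/mol less 3.7 kcal/mol, that is 26.3 kcal/mol; the calculation at B3LYP-D3(BJ)/def2-TZVP has 26.2 kcal/mol, 0.1 kcal/mol away, inside the margin.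

How often such an estimate holds was counted on some computed cases of the class; for further cases it may hold less often.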